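`CC(=O)[C@@H:9]1[CH2:7][C:1](c2ccccc2)=[N:4]1>>CC(=O)/[CH:9]=[N:4]\[C:1](c1ccccc1)=[CH2:7]`

`O=C[C@@H:9]1[CH2:7][C:1](c2ccccc2)=[N:4]1>>O=C/[CH:9]=[N:4]\[C:1](c1ccccc1)=[CH2:7]`

Each of the two reactions drawn here, read from left to right, is a four-electron ring opening of a 1-azetine.

What stays the same in both reactions is the ring and what happens to it. The acetyl member and the formyl member each start from a four-membered ring of three carbons and one nitrogen, with one double bond inside the ring and a phenyl group on the carbon of that double bond. By the labels of the drawing, C1 carries the phenyl group and is double-bonded to N4. C7 is the ring methylene, and C9 is the ring carbon with one hydrogen, joined to C7 and N4. In each reaction C7-C9 breaks and the ring opens; no bond forms between atoms that were not already joined. C7-C1 rises to a double bond, N4-C9 rises to a double bond, and C1-N4 drops to a single bond. The one group that is changed stands directly on C9, a reacting atom: an acetyl group in the acetyl member, a formyl group in the formyl member. The two groups differ at the carbonyl carbon, which bears a methyl group in the first and a hydrogen in the second. Each product is an open chain running C7, C1, N4, C9, with C7 now a terminal methylene, the phenyl group still on C1 and the acetyl or formyl group still on C9.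

No structure is optimised anew for the other kind of energy: geometries and harmonic frequencies are those of B3LYP-D3(BJ)/def2-SVP; for either member a barrier is the height above the reactant at its lowest located minimum; two barriers that lie 1.0 kcal/mol or less apart count as too close to call; the level B3LYP-D3(BJ)/def2-SVP and the gas phase hold for every barrier here; for the free energies every molecule counts as an ideal gas at 1 atm and 298.15 K.

In electronic energy, the acetyl member has a barrier of 33.1 kcal/mol and the formyl member one of 31.4 kcal/mol; the gap is 1.7 kcal/mol, and the lower barrier is the formyl member's.

The acetyl member comes to a barrier of 31.7 kcal/mol in free energy, the formyl member to one of 30.2 kcal/mol: the formyl member has the lower one, by 1.5 kcal/mol.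

The acetyl member's barrier moves by -1.4 kcal/mol from electronic energy to free energy, the formyl member's by -1.2 kcal/mol; the gap, the formyl member's barrier less the acetyl member's, goes from -1.7 kcal/mol to -1.5 kcal/mol: a move of 0.2 kcal/mol.

Among 399 counted pairs that 336 reactions of the class form, the same change of the kind of energy moves a barrier by 1.6 kcal/mol in the median and a pair's gap by 0.3 kcal/mol, sizes without sign; eight of ten gaps move by 0.7 kcal/mol or less; of the 266 pairs whose gap is called in electronic energy, the order is kept in free energy by 251, turned round by none and too close to call for 15; this pair is among those counted.

If a further pair of this class is in question, carry the gap over from electronic energy to free energy unchanged and allow 0.7 kcal/mol, which covers eight cases of ten; a barrier by itself moves by 1.6 kcal/mol in the median, at least twice as far as a gap (0.3 kcal/mol); these numbers are on the change of the kind of energy alone, not on how true the harmonic treatment is.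

This pair's own move of the gap, 0.2 kcal/mol, lies within the 0.7 kcal/mol of eight in ten; the formyl member has the lower barrier in electronic energy and in free energy alike: the order holds.

How often such an estimate holds was counted on some computed cases of the class; for further cases it may hold less often.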